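In `[CH3:7][OH:5].CC(C)(OC(F)(F)F)[CH:8]=[O:6]>>[CH2:7]=[O:5].CC(C)(OC(F)(F)F)[CH2:8][OH:6]`, which bonds have to be made and broken, and how high is the barrier of this step?

The step drawn here, read from left to right, is an uncatalysed transfer of two hydrogens from an alcohol to a carbonyl group. Four bonds to hydrogen are at stake: H7-C8 and H5-O6 have to be made, H7-C7 and O5-H5 have to be broken. The alcohol is methanol, `[CH3:7][OH:5]`: C7 carries H7 and two further hydrogens and is joined to O5, and O5 carries H5. The carbonyl partner is the aldehyde `CC(C)([CH:8]=[O:6])OC(F)(F)F`: C8 is double-bonded to O6 and carries one hydrogen of its own. Its remaining neighbour is a carbon that bears two methyl groups and a trifluoromethoxy group, joined through that group's oxygen. On the product side, C7-O5 rises to a double bond in formaldehyde, `[CH2:7]=[O:5]`, where C7 bears two hydrogens and O5 none. C8-O6 drops to a single bond in the alcohol `CC(C)([CH2:8][OH:6])OC(F)(F)F`, where C8 now bears the former H7 beside its own hydrogen and O6 bears the former H5.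

Measured from the separated molecules, the two barriers share one level, B3LYP-D3(BJ)/def2-SVP in the gas phase, which also gave geometries and harmonic frequencies; in this class two molecules meet at the saddle point. The zero-point energy is the vibrational energy left at absolute zero; the saddle point's share less the starting point's is added to the electronic barrier. This step has an electronic barrier of 19.5 kcal/mol; with zero-point energy it stands at 17.4 kcal/mol: a correction of -2.1 kcal/mol. Four in five of 131 counted steps of the class show a correction from -2.9 kcal/mol to -2.0 kcal/mol, median -2.4 kcal/mol; this step's correction lies inside that range. For a further step of the class: its electronic barrier less 2.4 kcal/mol, margin 0.5 kcal/mol: enough in at least four of five counted steps. Checked on this step itself: 17.1 kcal/mol from the rule, 17.4 kcal/mol from the calculation, a distance of 0.3 kcal/mol, inside the margin. This step's electronic barrier is better taken from ωB97M-V/def2-TZVP, which on the same geometries gives 28.9 kcal/mol.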